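`[C@](OCC(F)(F)F)([NH2+:9]CCC)(C1CN2N(C([C@H](C2)NC(/C(=N\OC)c2csc(n2)N)=O)=O)C=1C(=O)O)[O-:3].[O:4]=[c:6]1[nH:10]cccc1`

How high is the barrier of this step, and where do H10 and H9 sit at the transition state?

Let us begin with what the forecaster could see. It could see the structures, the bonds that change, the level and the medium; it could see no number of the calculation. You have the same drawing in front of you, so here it is: `[C@](OCC(F)(F)F)([NH2+:9]CCC)(C1CN2N(C([C@H](C2)NC(/C(=N\OC)c2csc(n2)N)=O)=O)C=1C(=O)O)[O-:3].[O:4]=[c:6]1[nH:10]cccc1>>C1N2N(C(=C1[C@](OCC(F)(F)F)([NH:9]CCC)[OH:3])C(O)=O)C(=O)[C@@H](NC(=O)/C(c1csc(n1)N)=N\OC)C2.[OH:4][c:6]1cccc[n:10]1`.

The change drawn is a proton relay by way of 2-pyridone which converts a zwitterionic tetrahedral adduct into the neutral one.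

Read the left side slowly. In the substrate, N9 bears H9 and a positive charge, O3 bears a negative charge, and both sit on one carbon. In the pyridone, N10 bears H10 and C6 bears O4. The bonds O3-H10 and H9-O4 form, while N9-H9 and N10-H10 break. O4-C6 is drawn as a double bond in the pyridone and as a single bond in the second product.

Now follow the forecaster's thinking. The forecaster reasoned that separated charges on atoms bound to the same carbon would make the reactant very high in energy in the gas phase. The forecaster argued that neutralising them would release a great deal of energy. The barrier should therefore be low. The forecaster judged O3 the strongest base nearby and the pyridone hydrogen fairly acidic. The forecaster expected H10 to sit largely on O3 at the saddle. The forecaster thought O4 would become a stronger base only as the ring lost H10. Removal of H9 should therefore depend on that growing charge on O4. H9 should be in mid-flight at the saddle point, with N9-H9 stretched well beyond its normal length.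

Now we can open the calculation.

A neural network potential named OrbMol v2 yielded the energies and geometries.

Barriers start from the minimum at the start of the path, in gas-phase electronic energy; at the reactant end the molecules lie together as one complex.

Your first question has a direct answer: the step has a barrier of 4.2 kcal/mol, and the blind forecast of 4.0 kcal/mol for the barrier proved 0.2 kcal/mol too low. One arrangement and conformer of the partners was followed, and a lower one is not ruled out.

Your second question needs the bonds one at a time. The Wiberg bond orders were computed with GFN2-xTB.

Take H10 on the side of O3, where the optimised structure has O3-H10 of length 1.15 Å at the saddle, and the guess of 1.08 Å for O3-H10 turned out 0.07 Å too short. Beside it stands O3-H10 at 0.99 Å at the path's product end. The pyridone side shows an N10-H10 separation of 1.05 Å at the reactant end of the path and N10-H10 at 1.35 Å at the transition state. The bond orders on H10 come to a bond order of 0.51 for O3-H10 and a bond order of 0.36 for N10-H10.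

H9 has two bonds of its own to read. On the side of O4 the calculation yields H9-O4 at 1.44 Å at the transition state, alongside H9-O4 at 1.00 Å in the path's last minimum. H9-O4 at the saddle point, 1.44 Å, is longer than O3-H10, 1.15 Å. The bond orders on H9 come to a bond order of 0.22 for H9-O4 at the transition state and a bond order of 0.66 for N9-H9. The ring carbon C6 adds a bond order of 1.37 for O4-C6.

One bond remains to be read. The nitrogen side shows an N9-H9 length of 1.04 Å in the path's first minimum and N9-H9 at 1.11 Å in the transition state. The guess of 1.22 Å for N9-H9 came out 0.11 Å too long. The potential stands in for ωB97M-V with def2-TZVPD. A correction fitted to DFT on related steps lowered the energy of the saddle point by three tenths of a kcal/mol. The electronic energies hold no zero-point energy, and a hydrogen moves in this step. Not drawn is a hydrogen bond at the start and at the saddle point, from a hydrogen on nitrogen of the substrate to a carbonyl oxygen of the substrate.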